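On seeing the structures, the forecaster thought of the sulfur and its lone pair. The reaction as drawn is `C[S:7][O:4][C@@H:9](C)[C:8]#[C:6]c1c(F)c(F)c(F)c(F)c1F>>C[S@@:7](=[O:4])[C:6](c1c(F)c(F)c(F)c(F)c1F)=[C:8]=[CH:9]C`. On the left, S7 carries a methyl group and O4, and O4 sits on C9. C9 carries a methyl group and a hydrogen, and it is joined to the alkyne C8 and C6, with a pentafluorophenyl ring on C6. On the right, S7 sits on C6, O4 stays on S7, and C6, C8 and C9 make up an allene. So C6-S7 forms and C9-O4 breaks. C6-C8 drops to a double bond, C8-C9 rises to a double bond and O4-S7 rises to a double bond. Counting from S7 through O4, C9 and C8 to C6 gives a ring of five atoms.

The step drawn here, read from left to right, is a [2,3]-sigmatropic rearrangement of a propargylic sulfenate to an allenyl sulfoxide.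

The forecaster reasoned that the pentafluorophenyl ring would pull electron density away from C6. The forecaster judged that this would make C6 a ready target for the sulfur lone pair and ease the new bond, but it mistook the alkyne's polarity: an acceptor ring on C6 makes the far carbon, C8, the electrophilic end. The forecaster expected a strongly downhill step because the sulfur-oxygen bond should gain double-bond character. From these two points the forecaster inferred a number for the barrier. Because the step should run downhill, the forecaster expected an early transition state. The forecaster pictured C9-O4 as stretched at that point and the forming C6-S7 as still long. It guessed a length for each.

Now to the calculation, and to the energies a chemist wants from it. For everything that comes next, unless the sentence names something else, read every energy as electronic energy at ωB97M-V/def2-TZVP on geometries from B3LYP-D3(BJ)/def2-SVP in the gas phase and every barrier as measured from the minimum at the reactant end of the path. On the choice of medium, toluene comes up first: at B3LYP-D3(BJ)/def2-SVP, in electronic energy, the SMD (solvation model based on density) continuum model of toluene in place of the gas phase moves the barrier, counted from the reactant at its lowest located minimum, by 0.2 kcal/mol: the two values count as about the same. Acetonitrile is the other medium to try: at B3LYP-D3(BJ)/def2-SVP, in electronic energy, the SMD (solvation model based on density) continuum model of acetonitrile in place of the gas phase moves the barrier, counted from the reactant at its lowest located minimum, by 0.1 kcal/mol: the two values count as about the same. What a chemist wants next is the height of the climb, and the barrier in electronic energy above the minimum at the reactant end of the path in the gas phase, always with the saddle point and the minima on both sides as optimised at B3LYP-D3(BJ)/def2-SVP, comes to 21.3 kcal/mol at B3LYP-D3(BJ)/def2-SVP, 18.4 kcal/mol at PBE0-D3(BJ)/def2-TZVP, 27.0 kcal/mol at ωB97X-D/6-311+G(d,p), 24.4 kcal/mol at ωB97X-D/def2-TZVP and 23.9 kcal/mol at ωB97M-V/def2-TZVP. The blind forecast of 17.0 kcal/mol for the barrier in electronic energy above the minimum at the reactant end of the path at ωB97M-V/def2-TZVP//B3LYP-D3(BJ)/def2-SVP in the gas phase came out 6.9 kcal/mol too low.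

Then the geometry of the top of the climb. Start with the bond that breaks: C9-O4 at 1.43 Å at the reactant end of the path, then C9-O4 at 1.90 Å at the transition state. The forecast of 1.95 Å for C9-O4 came out 0.05 Å too long, which counts as a hit. For the bond that forms, the path offers C6-S7 at 1.90 Å at the product end of the path and C6-S7 at 2.37 Å at the transition state. The forecast of 2.40 Å for C6-S7 came out 0.03 Å too long, which counts as a hit.

Lengths are one measure of a bond, and the electrons give another. For those, the charges are IAO charges and the bond orders are of Wiberg's kind, in the IAO basis, at B3LYP-D3(BJ)/def2-SVP. The sulfur and oxygen pair starts out with S7 with a charge of 0.33 e at the reactant end of the path and O4 with a charge of -0.50 e. The same two atoms carry S7 with a charge of 0.69 e at the transition state and O4 with a charge of -0.66 e. The bond that forms and the bond that breaks appear as C6-S7 with a bond order of 0.36 and C9-O4 with a bond order of 0.46. The three bonds around them in the ring show C8-C9 with a bond order of 1.37, O4-S7 with a bond order of 1.12 and C6-C8 with a bond order of 2.25.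

How far has each of the two main bonds come by that point? C6-S7 stands at 48% of its change in bond order, and C9-O4 stands at 52% of its change in bond order. On average the two forming and breaking bonds stand at 50% of their change in bond order. The blind forecast that the transition state would be early does not hold: the transition state is central.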